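Which bonds have to be made and broken in `F[C:7]([CH:2]=[CH2:8])=[CH2:1].O=C1C=CC(=O)[CH:3]=[C:5]1F>>O=C1C=CC(=O)[C@@H:3]2[CH2:8][CH:2]=[C:7](F)[CH2:1][C@:5]12F`, and how far does the barrier of such a step move between two kinds of calculation?

As drawn, from left to right, this step is a Diels-Alder reaction.

Two bonds have to be made: C8-C3 and C1-C5. Nothing breaks outright, and the remaining changes are changes of order. C8-C2 drops to a single bond, C7-C1 drops to a single bond, C3-C5 drops to a single bond, and C2-C7 rises to a double bond.

Now look at what carries these atoms. The first molecule is a fluorinated diene, a chain of four carbons running C1, C7, C2, C8. C1 and C8 are its two methylene ends, each with two hydrogens. C7 bears the fluorine and C2 bears one hydrogen. The second molecule is a fluorinated quinone, a ring of six carbons with two carbonyl groups opposite each other. Its C3-C5 double bond is the one that reacts, and the other carbon-carbon double bond of the ring carries no label and stays as drawn. C3 bears a hydrogen, C5 bears a fluorine, and each is bonded to one of the carbonyl carbons. The pairing is C8 with C3 and C1 with C5, so the methylene end beside the fluorine-bearing C7 meets the fluorine-bearing C5.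

At the saddle point the reacting atoms form a ring of six atoms, in the exo arrangement.

The product has a new six-membered ring of carbons that shares the C3-C5 bond with the original ring. The one double bond of the new ring is C2-C7, and C7 keeps its fluorine. C3 and C5 now each carry four single bonds, with the hydrogen on C3 and the fluorine on C5.

Electronic energies in the gas phase, barriers from the separated molecules; both levels on geometries from B3LYP-D3(BJ)/def2-SVP.

12.8 kcal/mol at B3LYP-D3(BJ)/def2-SVP, 16.2 kcal/mol at B3LYP-D3(BJ)/def2-TZVP: this step's barrier moves by +3.4 kcal/mol between the two.

The class's own record, 3,831 steps computed alike: a median move of +4.1 kcal/mol, eight of ten from +3.3 kcal/mol to +5.1 kcal/mol: this step lies inside that span.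

For a next step of this class computed alike: add the class's median to the barrier at B3LYP-D3(BJ)/def2-SVP and allow for 1.0 kcal/mol: so near the sum came to the barrier at B3LYP-D3(BJ)/def2-TZVP in eight of ten or more of these steps.

For this step the sum is 16.9 kcal/mol and the barrier at B3LYP-D3(BJ)/def2-TZVP 16.2 kcal/mol: 0.7 kcal/mol apart, within the allowance.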